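`C/[N:3]=[N+:5](\C)[N-:6]C(=O)C(F)(F)F.[CH:1]#[CH:8]>>C[N:3]1[N:5](C)[N:6](C(=O)C(F)(F)F)[CH:8]=[CH:1]1`

`C/[N:3]=[N+:5](\C)[N-:6]c1c(F)c(F)c(F)c(F)c1F.[CH:1]#[CH:8]>>C[N:3]1[N:5](C)[N:6](c2c(F)c(F)c(F)c(F)c2F)[CH:8]=[CH:1]1`

The two reactions drawn here belong to one class: read from left to right, each is a 1,3-dipolar cycloaddition of an azimine to an alkyne.

What stays the same in both reactions is the core. The alkyne is acetylene, with carbons C1 and C8 joined by a triple bond and a hydrogen on each. The azimine is an open chain of three nitrogens: N3, N5 and N6. N3 carries a methyl group and is drawn double-bonded to N5, which carries another methyl group and a formal plus charge. N6 is joined to N5 by a single bond and carries a formal minus charge. The two ends of the chain, N3 and N6, meet the two carbons of the alkyne: the bonds N3-C1 and N6-C8 form, and nothing breaks outright as drawn. N3-N5 drops to a single bond, and C1-C8 goes from a triple to a double bond. The one group that changes sits on N6, an atom that gains a bond. In the trifluoroacetyl member, N6 is bonded to a carbonyl carbon that bears a trifluoromethyl group. In the pentafluorophenyl member, N6 is bonded directly to a ring of six carbons, with a fluorine on each of the other five. Each product is a neutral five-membered ring of N3, N5, N6, C8 and C1, with three nitrogens in a row and the double bond between C8 and C1. The methyl groups stay on N3 and N5, and the changed group stays on N6.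

No lower barrier is named where the two lie within 1.0 kcal/mol; the level and the medium stay the same throughout: B3LYP-D3(BJ)/def2-SVP, in the gas phase; each structure is optimised at B3LYP-D3(BJ)/def2-SVP, and the harmonic frequencies are computed on it at the same level; the two barriers have one kind of zero: the separated molecules; a free energy here means 298.15 K and an ideal gas at 1 atm for every molecule; from two separated molecules a barrier in free energy also counts the free motion that is lost when the two move as one at the saddle point, which the electronic energy leaves out.

In electronic energy, the trifluoroacetyl member has a barrier of 6.5 kcal/mol and the pentafluorophenyl member one of 16.1 kcal/mol: the two lie 9.6 kcal/mol apart, and the trifluoroacetyl member has the lower barrier.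

In free energy one finds a barrier of 18.8 kcal/mol for the trifluoroacetyl member and of 28.2 kcal/mol for the pentafluorophenyl member: the trifluoroacetyl member has the lower one, by 9.4 kcal/mol.

The change from electronic energy to free energy moves the trifluoroacetyl member's barrier by +12.3 kcal/mol and the pentafluorophenyl member's by +12.1 kcal/mol: the gap (the pentafluorophenyl member's barrier less the trifluoroacetyl member's) goes from +9.6 kcal/mol to +9.4 kcal/mol and so moves by 0.2 kcal/mol.

Taking the counted pairs of the class together, 532 pairs of 359 reactions, a gap moves by 0.5 kcal/mol in the median where a barrier moves by 13.1 kcal/mol (sizes alone), and by 1.0 kcal/mol or less in eight pairs of ten; of the 355 pairs whose gap is called in electronic energy, the order is kept in free energy by 315, turned round by 1 and too close to call for 39; the count holds this pair too.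

If a further pair of this class is in question, the gap in free energy is usually found within 1.0 kcal/mol of the gap in electronic energy; against a gap's 0.5 kcal/mol, a barrier's own median move is 13.1 kcal/mol: twice as much or more; how true the harmonic treatment is lies outside these numbers.

The gap of this pair moves by 0.2 kcal/mol, which lies within the 1.0 kcal/mol of eight in ten; and the order stands: the lower barrier is the trifluoroacetyl member's in electronic energy and in free energy.

How often such an estimate holds was counted on some computed cases of the class; for further cases it may hold less often.

Outside that comparison, on the same geometries, the more reliable ωB97M-V/def2-TZVP gives electronic barriers of 12.3 kcal/mol for the trifluoroacetyl member and 23.1 kcal/mol for the pentafluorophenyl member.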